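`COC(=O)[CH:3]=[N+:4]=[N-:5].C[C:8]([N+](=O)[O-])=[CH2:6]`

Notes on this step, structures first. C3 carries the ester group and one hydrogen, and it is the carbon end of the diazo unit C3, N4, N5. C8 carries a methyl group and a nitro group, and its double-bond partner C6 is a bare methylene end. The reaction as drawn: `COC(=O)[CH:3]=[N+:4]=[N-:5].C[C:8]([N+](=O)[O-])=[CH2:6]>>COC(=O)[C@@H:3]1[N:4]=[N:5][CH2:6][C@@:8]1(C)[N+](=O)[O-]`. As drawn, from left to right, this step is a 1,3-dipolar cycloaddition of a diazo compound to an alkene. C3-C8 and N5-C6 are the two new bonds, and C8-C6 and C3-N4 each drop to a single bond. The product ring has five atoms, C3, N4, N5, C6 and C8, with a double bond between N4 and N5, and C8 is quaternary.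

The forecaster reasoned that the ester group would leave the dipole a moderate nucleophile and that the nitro group would make the alkene strongly electron-poor. It judged that pairing well matched. The new bond at the quaternary C8 should raise the barrier somewhat, and the terminal nitrogen reaching the methylene end should add to that. Trading two pi bonds for two sigma bonds and closing a ring should be strongly favourable. The lost conjugation of the nitro and ester groups should temper that gain.

Before any energy, the convention: unless something else is named, an energy here is an electronic energy at ωB97M-V/def2-TZVP on geometries from B3LYP-D3(BJ)/def2-SVP in the gas phase, and a barrier is counted from the separated molecules. Computed, the saddle point comes with a 17.0 kcal/mol barrier in electronic energy above the separated molecules at ωB97M-V/def2-TZVP//B3LYP-D3(BJ)/def2-SVP in the gas phase. The blind forecast of 17.0 kcal/mol for the barrier in electronic energy above the separated molecules at ωB97M-V/def2-TZVP//B3LYP-D3(BJ)/def2-SVP in the gas phase was exactly right, which counts as a hit.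

Now up the ladder of energy kinds, same saddle point each time. Next comes an 18.6 kcal/mol barrier in electronic energy with zero-point energy above the separated molecules at ωB97M-V/def2-TZVP//B3LYP-D3(BJ)/def2-SVP in the gas phase. Behind it stands a 17.9 kcal/mol barrier in enthalpy above the separated molecules at ωB97M-V/def2-TZVP//B3LYP-D3(BJ)/def2-SVP in the gas phase. The calculation continues with a 32.1 kcal/mol barrier in free energy (harmonic, 1 atm) above the separated molecules at ωB97M-V/def2-TZVP//B3LYP-D3(BJ)/def2-SVP in the gas phase. Then comes a 32.6 kcal/mol barrier in free energy (low modes after Grimme, 1 atm) above the separated molecules at ωB97M-V/def2-TZVP//B3LYP-D3(BJ)/def2-SVP in the gas phase.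

A standard state says at what pressure or concentration a free energy is counted, and for a dissolved species the reference is a fixed molar concentration instead of a fixed gas pressure. The last two rungs are a 30.2 kcal/mol barrier in free energy (harmonic, 1 M) above the separated molecules at ωB97M-V/def2-TZVP//B3LYP-D3(BJ)/def2-SVP in the gas phase and a 30.7 kcal/mol barrier in free energy (low modes after Grimme, 1 M) above the separated molecules at ωB97M-V/def2-TZVP//B3LYP-D3(BJ)/def2-SVP in the gas phase.

The other starting point of the count comes next. The same saddle point then carries a 23.4 kcal/mol barrier in electronic energy above the complex of the two partners at ωB97M-V/def2-TZVP//B3LYP-D3(BJ)/def2-SVP in the gas phase. Its partner on the ladder is a 26.9 kcal/mol barrier in free energy (harmonic, 1 atm) above the complex of the two partners at ωB97M-V/def2-TZVP//B3LYP-D3(BJ)/def2-SVP in the gas phase. Counted from the complex of the two partners the barrier in electronic energy at B3LYP-D3(BJ)/def2-SVP in the gas phase is 8.3 kcal/mol higher than counted from the separated molecules. The depth of the complex is no sharp number here: in a double-zeta basis close partners borrow each other's basis functions, and that lowers both the complex and the transition state by a few kcal/mol against the separated molecules.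

Last, where the step leads. The two sides differ by a -29.5 kcal/mol reaction energy in electronic energy between the separate, relaxed molecules of the two sides at ωB97M-V/def2-TZVP//B3LYP-D3(BJ)/def2-SVP in the gas phase. The blind forecast of -34.0 kcal/mol for the reaction energy in electronic energy between the separate, relaxed molecules of the two sides at ωB97M-V/def2-TZVP//B3LYP-D3(BJ)/def2-SVP in the gas phase was 4.5 kcal/mol too low. Along the path itself the calculation has a -22.8 kcal/mol reaction energy in electronic energy between the minima at the two ends of the path at ωB97M-V/def2-TZVP//B3LYP-D3(BJ)/def2-SVP in the gas phase. The geometry method alone gives a -15.9 kcal/mol reaction energy in electronic energy between the minima at the two ends of the path at B3LYP-D3(BJ)/def2-SVP in the gas phase.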